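`C=C/[CH:3]=[CH:7]\[CH:6]=[CH:4]/[CH2:5]C1CCC1>>C=C[CH2:3]/[CH:7]=[CH:6]\[CH:4]=[CH:5]\C1CCC1`

`C=C/[CH:3]=[CH:7]\[CH:6]=[CH:4]/[CH2:5]c1ccccc1Cl>>C=C[CH2:3]/[CH:7]=[CH:6]\[CH:4]=[CH:5]\c1ccccc1Cl`

Each of the two reactions drawn here, read from left to right, is a [1,5]-sigmatropic hydrogen shift.

The single change between the two structures is the group on C5: a cyclobutyl ring in the cyclobutyl member, a 2-chlorophenyl ring in the 2-chlorophenyl member. The cyclobutyl group is a saturated four-membered carbon ring joined through one ring carbon; the 2-chlorophenyl group is a benzene ring with a chlorine on the ring carbon next to the point of attachment. Each reactant is a conjugated triene: a terminal vinyl group sits on C3, C3 is double-bonded to C7, C7 is singly bonded to C6, C6 is double-bonded to C4, and C4 is joined to the methylene carbon C5. In both members H5 passes from C5 to C3: H5-C5 breaks and H5-C3 forms. Along the chain between these two carbons, C5-C4 rises to a double bond and C6-C7 rises to a double bond, while C4-C6 drops to a single bond and C7-C3 drops to a single bond. The changed group stands directly on C5, the carbon from which H5 departs. Each product has a conjugated diene running from C7 to C5, with the changed group on its end carbon C5, and the methylene carbon C3 links that diene to the untouched vinyl group.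

The two barriers have the same kind of zero: the reactant at its lowest located minimum; all barriers here are electronic energies in the gas phase; no lower barrier is named where the two lie within 1.0 kcal/mol; the energies at both levels rest on the geometries optimised at B3LYP-D3(BJ)/def2-SVP.

The cyclobutyl member comes to a barrier of 39.7 kcal/mol at B3LYP-D3(BJ)/def2-SVP, the 2-chlorophenyl member to one of 36.3 kcal/mol: the 2-chlorophenyl member has the lower barrier, by 3.4 kcal/mol.

At B3LYP-D3(BJ)/def2-TZVP the calculation gives 41.0 kcal/mol for the cyclobutyl member and 38.0 kcal/mol for the 2-chlorophenyl member, a gap of 3.0 kcal/mol with the 2-chlorophenyl member as the lower.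

From B3LYP-D3(BJ)/def2-SVP to B3LYP-D3(BJ)/def2-TZVP the cyclobutyl member's barrier moves by +1.3 kcal/mol and the 2-chlorophenyl member's by +1.7 kcal/mol; the gap, the 2-chlorophenyl member's barrier less the cyclobutyl member's, goes from -3.4 kcal/mol to -3.0 kcal/mol: a move of 0.4 kcal/mol.

With 243 pairs of 139 reactions of this class counted, 1.5 kcal/mol is the median size of a barrier's move and 0.2 kcal/mol that of a gap's; eight of ten gaps move by 0.4 kcal/mol or less; where the gap is called at B3LYP-D3(BJ)/def2-SVP, in 113 pairs, the order holds at B3LYP-D3(BJ)/def2-TZVP in 102, turns in none and is too close to call in 11; this pair is one of those counted.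

With a further pair of the class in view, carry the gap over from B3LYP-D3(BJ)/def2-SVP to B3LYP-D3(BJ)/def2-TZVP unchanged and allow 0.4 kcal/mol, which covers eight cases of ten; against a gap's 0.2 kcal/mol, a barrier's own median move is 1.5 kcal/mol: twice as much or more; the 0.4 kcal/mol comes from the spread of the gaps' moves and says nothing of the error of either level.

The gap of this pair moves by 0.4 kcal/mol, which lies within the 0.4 kcal/mol that covers eight cases of ten; the pair's order holds: the 2-chlorophenyl member has the lower barrier at B3LYP-D3(BJ)/def2-SVP and at B3LYP-D3(BJ)/def2-TZVP.

How often such an estimate holds was counted on some computed cases of the class; for further cases it may hold less often.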